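`CC(=O)c1ccc(N=[C:8]=[N:3]C)cc1.[O:6]=[CH:7][OH:5]`

The bonds to be made and broken are N3-H5, C8-O6 and O5-H5, in this reaction: `CC(=O)c1ccc(N=[C:8]=[N:3]C)cc1.[O:6]=[CH:7][OH:5]>>CC(=O)c1ccc(/N=[C:8](/[NH:3]C)[O:6][CH:7]=[O:5])cc1`. The step drawn here, read from left to right, is an addition of a carboxylic acid to a carbodiimide over a ring of six, giving the O-acylisourea. On the left stands the carbodiimide `C[N:3]=[C:8]=Nc1ccc(C(C)=O)cc1`, whose central carbon C8 is doubly bonded to N3 and to a second nitrogen. N3 bears a methyl group, and the second nitrogen bears a benzene ring with an acetyl group in the para position. Its partner is formic acid, `[O:6]=[CH:7][OH:5]`, in which C7 bears a hydrogen atom, a double bond to O6 and a single bond to O5, while O5 bears the hydrogen H5. On the right stands a single molecule, the O-acylisourea `C[NH:3]/[C:8](=N/c1ccc(C(C)=O)cc1)[O:6][CH:7]=[O:5]`, and the atoms of both reactants all appear in it. N3-H5 and C8-O6 are the new bonds, and O5-H5 is lost. H5 passes from O5 to N3, which in the product bears the methyl group and the former H5, and N3-C8 drops to a single bond. The oxygen bonded to C8 is O6, the carbonyl oxygen of the acid, and not O5, the oxygen that gives up H5. At the acid's carbon, O6-C7 drops to a single bond and C7-O5 rises to a double bond, and C7 becomes the carbon of a formyl group on O6. C8 in the product bears three heteroatoms: N3, O6 and the nitrogen with the benzene ring, the last of these by a double bond.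

The two levels differ in how the energy is computed, not in the structures: the geometries are those of B3LYP-D3(BJ)/def2-SVP; a reaction energy is the difference between the separate, relaxed molecules of the two sides; all energies are electronic energies in the gas phase. The reaction energy of this step is -20.7 kcal/mol at B3LYP-D3(BJ)/def2-SVP, -14.4 kcal/mol at B3LYP-D3(BJ)/def2-TZVP: the reaction energy shifts by +6.3 kcal/mol. Among the 71 steps counted for this class, the median shift is +6.5 kcal/mol and eight of ten fall between +6.1 kcal/mol and +7.3 kcal/mol; this step is among those counted and lies inside that span. For a further step in this class, the estimate of the reaction energy at B3LYP-D3(BJ)/def2-TZVP is the value at B3LYP-D3(BJ)/def2-SVP plus 6.5 kcal/mol, usually to within 0.8 kcal/mol (how far that span reaches from its median); that margin is on the change of level alone. On this step: -20.7 kcal/mol plus 6.5 kcal/mol gives -14.2 kcal/mol; the value computed at B3LYP-D3(BJ)/def2-TZVP is -14.4 kcal/mol; the two values lie 0.2 kcal/mol apart, inside the margin; if the 6.5 kcal/mol is left out, the gap comes to 6.3 kcal/mol.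

How often such an estimate holds was counted on some computed cases of the class; for further cases it may hold less often.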